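`[Pd:1](<-[C:4]1N(c2c(C)cc(cc2C)C)CCN1c1c(C)cc(cc1C)C)([Br:3])[C@@H:6](C(OC)=O)[CH2:5]c1nc(c(n1-c1ccc(S(=O)(C)=O)cc1)-c1ccc(cc1)F)Cl`

Our organic partner sits on Pd1 through C6, which carries a methyl ester; its neighbour C5 carries H5 and a chlorinated imidazole ring. That ring joins C5 through its carbon between the ring nitrogens, and it bears a fluorophenyl group and a methylsulfonylphenyl group. We write the step out on the board: `[Pd:1](<-[C:4]1N(c2c(C)cc(cc2C)C)CCN1c1c(C)cc(cc1C)C)([Br:3])[C@@H:6](C(OC)=O)[CH2:5]c1nc(c(n1-c1ccc(S(=O)(C)=O)cc1)-c1ccc(cc1)F)Cl>>[PdH:1]<-1([Br:3])(<-[CH:5](c2n(-c3ccc(cc3)S(=O)(C)=O)c(-c3ccc(F)cc3)c(n2)Cl)=[CH:6]1C(OC)=O)<-[C:4]1N(c2c(C)cc(cc2C)C)CCN1c1c(C)cc(C)cc1C`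

What happens here is the loss of a beta hydrogen from a palladium alkyl to the metal. In the drawing Pd1-H5 forms while C5-H5 breaks; C5 joins Pd1 as part of the bound alkene. The origin of both geometries and energies is OrbMol v2 (a neural network potential). An arrow shows a ligand atom that lends electrons to the metal, and neighbouring carbons with arrows are held side-on as one unit. In the starting complex Pd1 carries a dimesityl imidazolidinylidene carbene and bromide. Though it is not drawn, at the start H5 and C5 are already held by Pd1, an agostic contact. This is a single step of the cycle, from a complex treated as already formed.

Working blind, with the kind of step, the drawing and a short note on the start but no number, the forecaster reasoned that the agostic contact opposite bromide had already paid most of the cost of bringing hydrogen to the metal, leaving only a short slide of H5 from C5 to Pd1 and a small barrier. The forecaster judged the Pd1-C6 bond weakened by the strongly donating carbene opposite it, which favoured its change into a side-on contact, as a neutral alkene tolerated that position better than an alkyl did. The ester on C6 and the electron-poor ring on C5 seemed likely to slow the transfer a little, yet also to make the alkene a good acceptor of back-donation from the metal, which stabilised the product. The forecaster took the mesityl wings to disfavour the tighter alkene geometry only mildly, and took bromide as a weak opposing ligand that suited a strong Pd1-H5 bond. A carbon-carbon pi bond and a metal hydride only roughly repaid the lost alkyl bond and agostic contact, the forecaster reasoned, which left the product slightly uphill. At the saddle point the forecaster pictured Pd1-H5 almost formed, near a true hydride length, and C5-H5 strongly stretched, in a fairly late transition state.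

Now we turn to the calculation. OrbMol v2 imitates ωB97M-V/def2-TZVPD, and a small network trained at this level on similar steps corrected the electronic energies. Zero-point energy is missing from the electronic energies, while a hydrogen moves in this step. Gas-phase electronic energy is meant, measured from the starting minimum, except where stated. We read off an activation barrier of 1.8 kcal/mol in electronic energy. A single starting conformer underlies the barrier. For the barrier in electronic energy the guess stood at 5.5 kcal/mol, 3.7 kcal/mol too high. The step ends 2.5 kcal/mol below its start in electronic energy. The guess for the end minus the start in electronic energy, 3.0 kcal/mol, was 5.5 kcal/mol too high. One barrier of the step, forward or back, is near the error of the method. Thermal terms stem from the uncorrected potential. We write down 1.0 kcal/mol as the free energy of activation at 298 K and one atmosphere (low modes treated after Grimme), and in free energy at 298 K the end lies at -2.3 kcal/mol against the start.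

Next we follow H5 across the ring of Pd1, C6, C5 and H5. In the starting form C5-H5 is 1.24 Å, at the top of the barrier 1.65 Å. The forecast of 1.50 Å for C5-H5 in the transition state proved 0.15 Å too short. Pd1-H5 is 1.55 Å at the top of the barrier and 1.54 Å in the final form. The guess of 1.60 Å for Pd1-H5 at the saddle was 0.05 Å too long. We turn to the other contacts on the metal. Pd1-C5 runs from 2.25 Å in the starting form to 2.21 Å at the top of the barrier. Pd1-C6 measures 2.13 Å at the top of the barrier, against 2.05 Å in the starting form and 2.26 Å in the final form. C6-C5 stands at 1.41 Å at the top of the barrier, against 1.47 Å in the starting form and 1.36 Å in the final form. Pd1-Br3 passes from 2.45 Å in the starting form to 2.49 Å at the top of the barrier and to 2.54 Å in the final form. Pd1-C4 runs from 2.06 Å in the starting form to 2.03 Å at the top of the barrier and to 1.98 Å in the final form. The angle C4-Pd1-H5 is 89° at the top of the barrier and 79° in the final form. On Pd1, C6 lies opposite C4 at the start and the former H5 opposite Br3 at the end; forms with the ligands rearranged were not computed. The chain of C6 and C5 stays on Pd1 from start to end, with the ester still on C6 and the imidazole ring still on C5. At the end the two groups on the bound alkene stand on opposite sides of the double bond.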